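`C[C:9](=O)[NH2:7].C[CH:8](C)[CH:3]=O`

Student: What does it take for acetamide and isobutyraldehyde to exchange partners in one step?

Tutor: Start with the ring of four atoms that the reacting centres form at the saddle point, C9, N7, C3 and C8, and read it from the reaction as drawn: `C[C:9](=O)[NH2:7].C[CH:8](C)[CH:3]=O>>C[C:9](=O)[CH:8](C)C.O=[CH:3][NH2:7]`. The bonds that change in this step: a carbon-carbon bond forms, a carbon-nitrogen bond forms, a carbon-carbon bond breaks and a carbon-nitrogen bond breaks; the members of its class, steps that start from two molecules, drawn from a public data set and recomputed here, share this pattern. The class takes in which changing bonds share an atom and leaves out all else in a structure; in size the members go up to 10 non-hydrogen atoms.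

One molecule, `C[C:9]([NH2:7])=O`, is acetamide: its carbonyl carbon C9 bears a methyl group, a doubly bonded oxygen and the amino nitrogen N7, which carries two hydrogens. The other, `C[CH:8](C)[CH:3]=O`, is isobutyraldehyde: its carbonyl carbon C3 bears a hydrogen and a doubly bonded oxygen and is joined to C8, which bears a hydrogen and two methyl groups. In the amide, C9-N7 breaks, and the amino group parts from the acetyl carbon. In the aldehyde, C8-C3 breaks, and the formyl carbon parts from the isopropyl carbon. C8-C9 forms between the isopropyl carbon and the acetyl carbon, and C3-N7 forms between the formyl carbon and the nitrogen. C8-C9 is the new bond in `C[C:9](=O)[CH:8](C)C`, a ketone: C9 now bears C8 in place of N7. C3-N7 is the new bond in `[NH2:7][CH:3]=O`, formamide: C3 now bears N7 in place of C8.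

The two barriers told here count from the separated molecules; in this class two molecules meet at the saddle point; all at B3LYP-D3(BJ)/def2-SVP, geometries and harmonic frequencies too, as ideal gases at 298.15 K and 1 atm each. A Gibbs free energy of activation adds to the electronic barrier the changes in zero-point energy, thermal enthalpy and, times minus the temperature, entropy. A correction of +15.6 kcal/mol leads from this step's barrier of 69.6 kcal/mol in electronic energy to 85.2 kcal/mol in free energy. +15.3 kcal/mol is the entropy term by itself: where two molecules moved and turned freely, one unit does so at the saddle point, and the rest has become vibration. 34 steps counted for the class: a median correction of +13.6 kcal/mol, four in five between +12.4 kcal/mol and +15.6 kcal/mol; this step's correction lies at the upper end of that range. The rule to carry over: electronic barrier plus 13.6 kcal/mol gives the barrier in free energy, within 2.0 kcal/mol for at least four in five counted steps. This step's own sum, 83.2 kcal/mol, misses the computed 85.2 kcal/mol by 2.0 kcal/mol: inside the margin.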